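What can be read off the drawing before anything moves? The step is `COC(=O)[c:8]1[cH:2][cH:6]o[cH:1]1.FC(F)[CH:5]=[O:7]>>COC(=O)[C:8]1=[CH:2][C@@H:6]2O[C@H:1]1[C@@H:5](C(F)F)[O:7]2`. The ester group sits on C8, next to C1, and C1 is joined to the ring oxygen. C6 is the other carbon on that oxygen and carries only hydrogen, with C2 between it and C8. On the aldehyde, C5 bears the difluoromethyl group and O7 is its oxygen. Two bonds must form, C1-C5 and C6-O7. C8-C2 rises to a double bond, and C5-O7 drops to a single bond.

The step drawn here, read from left to right, is a hetero-Diels-Alder reaction of a diene with a heterodienophile.

How hard should that be? The forecaster reasoned that the difluoromethyl group would lower the empty orbital of the carbonyl and help the step. It thought the ester group would pull electron density out of the diene and partly cancel that gain. The forecaster argued that a strong carbonyl pi bond and a reluctant oxygen would make the step harder than one with a carbon-carbon dienophile. For the balance of the step the forecaster judged that the ring would surrender its stabilization. It expected the trade of the carbonyl pi bond for a carbon-carbon and a carbon-oxygen sigma bond to leave the step downhill.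

Which energy must be named before any number means something? Energies are given in electronic energy at ωB97M-V/def2-TZVP//B3LYP-D3(BJ)/def2-SVP in the gas phase and a barrier is counted from the separated molecules, unless something else is named.

How high is the saddle point? The calculation gives a barrier of 19.5 kcal/mol above the separated molecules, in electronic energy at ωB97M-V/def2-TZVP//B3LYP-D3(BJ)/def2-SVP in the gas phase. The blind forecast of 26.0 kcal/mol for the barrier in electronic energy above the separated molecules at ωB97M-V/def2-TZVP//B3LYP-D3(BJ)/def2-SVP in the gas phase proved 6.5 kcal/mol too high.

Does the bare electronic energy answer the question? With zero-point energy the count stands at a barrier of 21.2 kcal/mol above the separated molecules, in electronic energy with zero-point energy at ωB97M-V/def2-TZVP//B3LYP-D3(BJ)/def2-SVP in the gas phase. Enthalpy brings a barrier of 20.4 kcal/mol above the separated molecules, in enthalpy at ωB97M-V/def2-TZVP//B3LYP-D3(BJ)/def2-SVP in the gas phase. The next kind of energy to ask about yields a barrier of 34.8 kcal/mol above the separated molecules, in free energy (harmonic, 1 atm) at ωB97M-V/def2-TZVP//B3LYP-D3(BJ)/def2-SVP in the gas phase. What of the low modes? Their treatment yields a barrier of 35.4 kcal/mol above the separated molecules, in free energy (low modes after Grimme, 1 atm) at ωB97M-V/def2-TZVP//B3LYP-D3(BJ)/def2-SVP in the gas phase.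

One choice remains open. The standard state of a free energy for dissolved species is the reference concentration at which every species is counted. With a molar reference the harmonic count comes to a barrier of 32.9 kcal/mol above the separated molecules, in free energy (harmonic, 1 M) at ωB97M-V/def2-TZVP//B3LYP-D3(BJ)/def2-SVP in the gas phase. The low-mode count comes to a barrier of 33.5 kcal/mol above the separated molecules, in free energy (low modes after Grimme, 1 M) at ωB97M-V/def2-TZVP//B3LYP-D3(BJ)/def2-SVP in the gas phase.

From where is all this counted? The two partners also form a complex, and from that minimum the computed climb is a barrier of 23.4 kcal/mol above the complex of the two partners, in electronic energy at ωB97M-V/def2-TZVP//B3LYP-D3(BJ)/def2-SVP in the gas phase. Free energy on the same zero shows a barrier of 28.0 kcal/mol above the complex of the two partners, in free energy (harmonic, 1 M) at ωB97M-V/def2-TZVP//B3LYP-D3(BJ)/def2-SVP in the gas phase. How far apart do the two zeros lie? Counted from the complex of the two partners the barrier in electronic energy at B3LYP-D3(BJ)/def2-SVP in the gas phase is 6.3 kcal/mol higher than counted from the separated molecules. Keep basis-set superposition in mind: with a double-zeta basis, partners that sit close use each other's basis functions, so the complex and the saddle point both come out a few kcal/mol too low relative to the separated molecules.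

Where does the step lead? The step has a reaction energy that comes to -4.4 kcal/mol between the separate, relaxed molecules of the two sides, in electronic energy at ωB97M-V/def2-TZVP//B3LYP-D3(BJ)/def2-SVP in the gas phase. The blind forecast of -6.0 kcal/mol for the reaction energy in electronic energy between the separate, relaxed molecules of the two sides at ωB97M-V/def2-TZVP//B3LYP-D3(BJ)/def2-SVP in the gas phase proved 1.6 kcal/mol too low, which counts as a hit. The path has a reaction energy that comes to -0.5 kcal/mol between the minima at the two ends of the path, in electronic energy at ωB97M-V/def2-TZVP//B3LYP-D3(BJ)/def2-SVP in the gas phase. It also has a reaction energy that comes to 5.1 kcal/mol between the minima at the two ends of the path, in electronic energy at B3LYP-D3(BJ)/def2-SVP in the gas phase.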